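Which bonds have to be made and which lose order between the labelled atoms in `C/[N+:8]([O-:1])=[CH:3]/C#N.C[C:4]#[C:9]Br>>C[N:8]1[O:1][C:9](Br)=[C:4](C)[C@@H:3]1C#N`, and how is the barrier of this step to be read?

The step drawn here, read from left to right, is a 1,3-dipolar cycloaddition of a nitrone to an alkyne.

Two bonds have to be made, C3-C4 and O1-C9, and each joins an atom of one molecule to an atom of the other. Nothing in the drawn step breaks outright. Two drawn multiple bonds lose one order each: C3-N8 drops to a single bond, and C4-C9 drops to a double bond.

The nitrone `C/[N+:8]([O-:1])=[CH:3]/C#N` supplies three of the reacting atoms. O1 is bonded to N8, and N8 is bonded to C3 by the double bond, so O1 and C3 are the two ends of a three-atom unit with N8 between them. N8 carries a methyl group and the positive formal charge, and O1 carries the negative formal charge, so the molecule as a whole is neutral. C3 carries one hydrogen and a cyano group.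

The alkyne `C[C:4]#[C:9]Br` supplies the other two reacting atoms, C4 and C9, joined by the triple bond. C4 carries a methyl group and C9 carries a bromine atom. The two ends of the alkyne therefore differ, and the drawn product fixes which goes where: C3 of the nitrone meets the methyl-bearing C4, and O1 meets the bromine-bearing C9.

The product `C[N:8]1[O:1][C:9](Br)=[C:4](C)[C@@H:3]1C#N` holds a new ring through O1, N8, C3, C4 and C9, and the formal charges on N8 and O1 are gone. C3 now bears hydrogen, the cyano group, N8 and C4, which makes it a stereocentre, drawn with one configuration.

Counted from the separated molecules; in this class two molecules meet at the saddle point; all at B3LYP-D3(BJ)/def2-SVP, geometries and harmonic frequencies too, as ideal gases at 298.15 K and 1 atm each. Added here are the changes in zero-point energy and thermal enthalpy and the entropy term, which is minus the temperature times the change in entropy. A correction of +12.6 kcal/mol leads from 12.2 kcal/mol in electronic energy to 24.8 kcal/mol in free energy. The entropy term alone comes to +12.2 kcal/mol: at the saddle point two molecules move as one unit, and free motion has turned into vibration. In the 201 reactions counted for this class the median correction is +13.1 kcal/mol, four in five from +12.0 kcal/mol to +14.2 kcal/mol; here it lies inside that range. A margin of 1.1 kcal/mol around the electronic barrier plus 13.1 kcal/mol took in at least four in five of these reactions: keep it for a further reaction. For this reaction the sum is 25.3 kcal/mol, the computed barrier 24.8 kcal/mol: a gap of 0.5 kcal/mol, inside the margin.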